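The groups at the reacting atoms can be read from the drawing of `[CH:1]#[N+:4][CH2-:8].C1CO[CH:7]=[CH:3]C1>>C1CO[C@H:7]2[CH2:8][N:4]=[CH:1][C@H:3]2C1`. The step drawn here, read from left to right, is a 1,3-dipolar cycloaddition of a nitrile ylide to an alkene. The ylide is a three-atom chain that carries only hydrogens: C1 has one hydrogen and a triple bond to N4, which bears the formal positive charge, and C8 is a methylene end with the formal negative charge. The alkene partner is a six-membered cyclic enol ether. Its double bond joins C3 and C7, each with one hydrogen; C7 carries the ring oxygen and C3 a ring methylene group. The bonds C1-C3 and C8-C7 form, C1-N4 drops to a double bond, and C3-C7 drops to a single bond. New in the product is a five-membered ring of C1, C3, C7, C8 and N4, fused to the oxygen ring and holding a carbon-nitrogen double bond; C3 and C7 are now stereocentres, each bearing one hydrogen, and no formal charges remain. Geometries from B3LYP-D3(BJ)/def2-SVP; on them electronic energies in the gas phase, barriers from the separated molecules. The barrier of this step: 11.3 kcal/mol at B3LYP-D3(BJ)/def2-SVP; 14.5 kcal/mol at ωB97M-V/def2-TZVP; the move, +3.2 kcal/mol. In its class the 250 steps computed alike have a median move of +2.9 kcal/mol; eight of ten of those steps lie between +2.4 kcal/mol and +3.5 kcal/mol: this step lies inside that span. On a next step computed alike the B3LYP-D3(BJ)/def2-SVP barrier and the class's median together estimate the barrier that ωB97M-V/def2-TZVP would give, allowance 0.6 kcal/mol: in the class itself that held for eight of ten or more of the steps. Taken as it is, this step's barrier at B3LYP-D3(BJ)/def2-SVP misses the one at ωB97M-V/def2-TZVP by 3.2 kcal/mol; the sum comes to 14.2 kcal/mol with the median, 0.3 kcal/mol away: within the allowance. This step does not belong to the 250 steps counted.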